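The question is which bonds change in the step `CC(C)[C:7]#[N+:4][O-:9].C[C:8](C(F)(F)F)=[CH2:5]>>CC(C)[C:7]1=[N:4][O:9][CH2:5][C@:8]1(C)C(F)(F)F`, and how high its barrier stands.

Two bonds have to be made, C7-C8 and O9-C5, and none has to be broken outright. C8-C5 drops to a single bond, and C7-N4 drops to a double bond. N4-O9 is drawn as a single bond on both sides of the arrow.

Now the partners. `CC(C)[C:7]#[N+:4][O-:9]` is a nitrile oxide: a chain of three atoms, C7, N4 and O9, with an isopropyl group on C7, a triple bond from C7 to N4, a formal positive charge on N4 and a formal negative charge on O9. `[CH2:5]=[C:8](C)C(F)(F)F` is an alkene with a double bond between C8 and C5. C8 bears a methyl group and a trifluoromethyl group, and C5 is a methylene end with two hydrogens. The two ends of the chain, C7 and O9, are the atoms that take new partners, and the two alkene carbons, C8 and C5, are the atoms they meet. N4, in the middle of the chain, takes no new partner and stays bonded to C7 and O9. The labels give the pairing: C7 meets C8, the carbon with the two substituents, and O9 meets the methylene end C5. Both new bonds belong to the same step. At the saddle point the reacting atoms C7, N4, O9, C5 and C8 form a ring of five atoms.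

The product `CC(C)[C:7]1=[N:4][O:9][CH2:5][C@:8]1(C)C(F)(F)F` is drawn as a five-membered ring, running C7, N4, O9, C5, C8 and back to C7, and it bears no formal charges. The isopropyl group stays on C7. C8 now has four carbon neighbours: C7, C5, the methyl carbon and the trifluoromethyl carbon. It is drawn as a stereocentre with one configuration. C5 keeps its two hydrogens and is now bonded to O9.

Each number in a solvent rests on single points at the gas-phase geometries, in electronic energy at B3LYP-D3(BJ)/def2-SVP, and is set against the gas phase; the barrier is counted from the complex of the two partners; up to 0.5 kcal/mol counts as about the same.

The calculation finds a barrier of 16.1 kcal/mol in the gas phase for this step.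

The conductor-like model raises the barrier by 0.8 kcal/mol in acetonitrile and raises it by 0.4 kcal/mol in toluene: the second counts as about the same as in the gas phase.

SMD raises the barrier by 0.6 kcal/mol in acetonitrile and raises it by 0.8 kcal/mol in toluene.

Which of the two continuum models is used, the conductor-like one or SMD, moves the barrier by no more than 0.5 kcal/mol for either solvent.

The charges are IAO charges.

The labelled atoms are C7, N4 and O9 of the chain and C8 and C5 of the alkene, and at them C7-C8 and O9-C5 form, C8-C5 drops to a single bond and C7-N4 drops to a double bond.

The labelled atoms bear 0.17 e less charge, whatever its sign, at the transition state than at the reactant end of the path.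

In every 100 steps computed alike whose labelled atoms bear over 0.10 e less charge, signs aside, at the transition state, acetonitrile in the conductor-like model lowers the barrier in 31, raises it in 33 and leaves it about the same in 36: this step belongs to the 33 with the higher barrier; in SMD acetonitrile raises this step's barrier.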